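In the step as drawn, `c1cc[n:3]cc1.C#C[CH2:2][N+:1](C)(C)C>>C#C[CH2:2][n+:3]1ccccc1.C[N:1](C)C`, the methylene carbon C2 is bonded to an ethynyl group on one side and to the cationic nitrogen N1 on the other, and N1 also bears three methyl groups. N3 is the ring nitrogen of pyridine and carries no substituent on the left-hand side. On the right-hand side C2 keeps its ethynyl group and is bonded to N3, and the three methyl groups stay on N1. N3-C2 forms and C2-N1 breaks, so the formal positive charge passes from N1 to N3 and N1 leaves as neutral trimethylamine. The step drawn here, read from left to right, is a bimolecular transfer of an alkyl group from an onium salt to an azine.

Two questions can be asked of these structures: how high the barrier is, and where the energies of the two sides lie. The forecaster reasoned that the alkyne next to C2 would ease the passage over the saddle point compared with a simple methyl transfer. It judged that a neutral amine leaving a cationic centre would be a reasonable leaving group but no outstanding one. The forecaster expected the energy of the two sides to depend on how strongly each nitrogen would hold the propargyl group. It thought that the less basic ring nitrogen would leave the product cation less stable than the reactant cation. It expected the spreading of the charge over the ring to compensate for part of that. The forecaster concluded that the products would lie above the reactants.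

Numbers can now answer both questions. For what follows, energies are given in electronic energy at ωB97M-V/def2-TZVP//B3LYP-D3(BJ)/ma-def2-SVP (with p functions on hydrogen) in a conductor-like polarizable continuum model of acetonitrile, unless something else is named, and a barrier is counted from the separated molecules; the geometries were optimised in that medium too. The calculation finds a 31.8 kcal/mol barrier in electronic energy above the separated molecules at ωB97M-V/def2-TZVP//B3LYP-D3(BJ)/ma-def2-SVP (with p functions on hydrogen) in a conductor-like polarizable continuum model of acetonitrile. The blind forecast of 24.0 kcal/mol for the barrier in electronic energy above the separated molecules at ωB97M-V/def2-TZVP//B3LYP-D3(BJ)/ma-def2-SVP (with p functions on hydrogen) in a conductor-like polarizable continuum model of acetonitrile came out 7.8 kcal/mol too low.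

The structures stay as they are while the level of theory is varied. Side by side, on the geometries optimised at B3LYP-D3(BJ)/ma-def2-SVP (with p functions on hydrogen), the saddle point's and those of the minima on both sides, the barrier in electronic energy above the separated molecules in a conductor-like polarizable continuum model of acetonitrile comes to 24.8 kcal/mol at B3LYP-D3(BJ)/ma-def2-SVP (with p functions on hydrogen), 33.2 kcal/mol at M06-2X/def2-TZVP, 28.0 kcal/mol at PBE0-D3(BJ)/def2-TZVP, 31.8 kcal/mol at ωB97X-D/def2-TZVP and 31.8 kcal/mol at ωB97M-V/def2-TZVP.

Last comes the medium, in three separate comparisons. Going from the gas phase to a conductor-like polarizable continuum model of dichloromethane at B3LYP-D3(BJ)/ma-def2-SVP (with p functions on hydrogen), both on the geometries optimised in a conductor-like polarizable continuum model of acetonitrile, in electronic energy, raises the barrier, counted from the separated molecules, by 13.7 kcal/mol. By the same comparison, going from the gas phase to a conductor-like polarizable continuum model of acetonitrile at B3LYP-D3(BJ)/ma-def2-SVP (with p functions on hydrogen), both on the geometries optimised in a conductor-like polarizable continuum model of acetonitrile, in electronic energy, raises the barrier, counted from the separated molecules, by 15.1 kcal/mol. In the third comparison, going from the gas phase to a conductor-like polarizable continuum model of water at B3LYP-D3(BJ)/ma-def2-SVP (with p functions on hydrogen), both on the geometries optimised in a conductor-like polarizable continuum model of acetonitrile, in electronic energy, raises the barrier, counted from the separated molecules, by 15.4 kcal/mol.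

That leaves the product side of the step. The path ends with a reaction energy in electronic energy between the minima at the two ends of the path at ωB97M-V/def2-TZVP//B3LYP-D3(BJ)/ma-def2-SVP (with p functions on hydrogen) in a conductor-like polarizable continuum model of acetonitrile that comes to 9.7 kcal/mol. The same two minima show a reaction energy in electronic energy between the minima at the two ends of the path at B3LYP-D3(BJ)/ma-def2-SVP (with p functions on hydrogen) in a conductor-like polarizable continuum model of acetonitrile that comes to 7.4 kcal/mol. The separated molecules yield a reaction energy in electronic energy between the separate, relaxed molecules of the two sides at ωB97M-V/def2-TZVP//B3LYP-D3(BJ)/ma-def2-SVP (with p functions on hydrogen) in a conductor-like polarizable continuum model of acetonitrile that comes to 9.8 kcal/mol. The blind forecast of 3.0 kcal/mol for the reaction energy in electronic energy between the separate, relaxed molecules of the two sides at ωB97M-V/def2-TZVP//B3LYP-D3(BJ)/ma-def2-SVP (with p functions on hydrogen) in a conductor-like polarizable continuum model of acetonitrile came out 6.8 kcal/mol too low.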